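`C[CH:4](C)O.N[NH:8][CH:1]=O`

A ring of four reacting atoms, C4, H4, N8 and C1, stands at the saddle point of the step `C[CH:4](C)O.N[NH:8][CH:1]=O>>C[C:4](C)(O)[CH:1]=O.N[NH2:8]`. The class of this step gathers steps that start from two molecules, drawn from a public data set and recomputed at one level, in each of which, as here, a carbon-carbon bond forms, a hydrogen-nitrogen bond forms, a carbon-hydrogen bond breaks and a carbon-nitrogen bond breaks. In the steps of one class the same bonds change and the same ones share an atom; the members have at most 10 non-hydrogen atoms. One reactant, `C[CH:4](C)O`, is isopropyl alcohol, a secondary alcohol. Its carbon C4 is saturated and carries two methyl groups, a hydroxyl group and the hydrogen H4. The other reactant, `N[NH:8][CH:1]=O`, is the hydrazide of formic acid, an open chain of formyl group, nitrogen N8 and terminal amino group. N8 carries one hydrogen and is bonded to the amino nitrogen and to the carbonyl carbon C1. C1 carries a hydrogen and a doubly bonded oxygen, and N8-C1 is the amide bond of the molecule. Each reactant gives up one atom at a reacting centre and receives the atom given up by the other. C4-H4 breaks and H4-N8 forms, with H4 bound to nitrogen in the product. N8-C1 breaks and C4-C1 forms, joining the alcohol carbon to the carbonyl carbon. The new carbon-carbon bond gives `C[C:4](C)(O)[CH:1]=O`, a tertiary alcohol and an aldehyde at once, in which C4 bears the formyl group in place of H4. The new nitrogen-hydrogen bond gives hydrazine, `N[NH2:8]`, in which N8 bears two hydrogens. Measured from the separated molecules, the two barriers share one level, B3LYP-D3(BJ)/def2-SVP, which also gave geometries and harmonic frequencies; each gas counts as ideal, 1 atm, 298.15 K; in this class two molecules meet at the saddle point. To the electronic barrier are added the changes in zero-point energy and thermal enthalpy and the entropy term, which is minus the temperature times the change in entropy. In free energy the barrier of this step reads 83.3 kcal/mol, in electronic energy 73.8 kcal/mol: they differ by the correction, +9.5 kcal/mol. The entropy term alone comes to +12.2 kcal/mol: at the saddle point two molecules move as one unit, and free motion has turned into vibration. Among 130 steps of this class the correction runs from +8.3 kcal/mol to +11.2 kcal/mol in four cases of five, with +9.7 kcal/mol as its median; the step told here lies inside that range. With 9.7 kcal/mol added, the electronic barrier met the barrier in free energy within 1.5 kcal/mol in at least four of five counted steps; the same serves for a further step of the class. On this step the rule predicts 83.5 kcal/mol, the calculation finds 83.3 kcal/mol, 0.2 kcal/mol away, inside the margin.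

How often such an estimate holds was counted on some computed cases of the class; for further cases it may hold less often.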